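The forecaster thought at once of an alkoxide next to a ketone. I write the step down: `CC[C@:7]([CH2:6]C)([O-:5])[C:9](C)=[O:2]>>CC[C:7](=[O:5])[C@@:9](C)([CH2:6]C)[O-:2]`. As drawn, from left to right, this step is an alpha-ketol rearrangement of an alkoxide, a carbon group passing from the carbinol carbon to the carbonyl carbon.

I read the drawing. C7 carries O5, C9, one plain ethyl group and a second ethyl group attached through C6. C9 carries a methyl group and O2. C6-C9 forms. C7-C6 breaks. O5-C7 rises to a double bond. C9-O2 drops to a single bond. The negative charge sits on O5 on the left and on O2 on the right. That much is certain. I go on to the forecaster's reasoning.

The forecaster reasoned that both sides were tertiary alkoxides beside a dialkyl ketone. The two sides should then lie close in energy, and that should put the transition state in the middle. The forecaster expected the two partial bonds to C6 to be similar in length. It guessed that the breaking bond would be marginally the shorter, since C9 should be easier to approach than C7 would be to leave. The forecaster argued that the alkoxide would help the shift. The spread-out charge of the transition state would be less well solvated than the localised alkoxide, and that would hinder the shift. The migrating ethyl would bring no stabilising feature of its own. The forecaster concluded with one figure for the barrier and one length for each partial bond.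

Now I turn to the calculation. The level is ωB97M-V/def2-TZVP//B3LYP-D3(BJ)/ma-def2-SVP (with p functions on hydrogen) in a conductor-like polarizable continuum model of water and the energies are given in free energy (harmonic, 1 M), unless something else is named; a barrier is counted from the reactant at its lowest located minimum; the geometries were optimised in that medium too. I begin with the shape of the path. The path has a single stage. The saddle point has a single imaginary frequency of 278i cm-1.

Next, how high is it? For the climb, the calculation gives a barrier in free energy (harmonic, 1 M) above the reactant at its lowest located minimum at ωB97M-V/def2-TZVP//B3LYP-D3(BJ)/ma-def2-SVP (with p functions on hydrogen) in a conductor-like polarizable continuum model of water that comes to 20.8 kcal/mol. The blind forecast of 18.0 kcal/mol for the barrier in free energy (harmonic, 1 M) above the reactant at its lowest located minimum at ωB97M-V/def2-TZVP//B3LYP-D3(BJ)/ma-def2-SVP (with p functions on hydrogen) in a conductor-like polarizable continuum model of water was 2.8 kcal/mol too low.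

I take the new bond next. C6-C9 forms in this step. The finished molecule has C6-C9 measuring 1.55 Å at the product end of the path. The optimised saddle point has C6-C9 measuring 2.16 Å at the transition state. The forecast of 2.08 Å for C6-C9 was 0.08 Å too short, which counts as a hit.

Then I take the bond that is lost. C7-C6 breaks in this step. The path opens with C7-C6 measuring 1.58 Å at the reactant end of the path. The saddle point has C7-C6 measuring 2.16 Å at the transition state. The forecast of 2.00 Å for C7-C6 was 0.16 Å too short.

Distances are done. Now the electrons. The bond orders are of Wiberg's kind, in the IAO basis and the charges are IAO charges, at B3LYP-D3(BJ)/ma-def2-SVP (with p functions on hydrogen). I look at the three carbons in turn. C6 carries a charge of -0.25 e on C6 at the reactant end of the path and a charge of -0.33 e on C6 at the transition state. C7 carries a charge of 0.22 e on C7 at the reactant end of the path and a charge of 0.29 e on C7 at the transition state. C9 carries a charge of 0.38 e on C9 at the reactant end of the path and a charge of 0.31 e on C9 at the transition state.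

I move on to the bonds themselves. The saddle point has a bond order of 0.33 for C6-C9 and a bond order of 0.36 for C7-C6. The two carbon-oxygen bonds show a bond order of 1.43 for O5-C7 and a bond order of 1.45 for C9-O2.

How far has each bond come? C6-C9 stands at 33% of its change in bond order. C7-C6 stands at 62% of its change in bond order. C7-C6 is further along than C6-C9 at the transition state. The imaginary mode gives one more view. Of the stretching of the two forming and breaking bonds in the imaginary mode, C7-C6 makes up 56%. One last figure remains. On average the two forming and breaking bonds stand at 47% of their change in bond order at the transition state. The blind forecast that the transition state would be central holds: the transition state is central.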